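Exam question: in the step `Clc1ccccc1[C:5]([CH:7]=[C:4]=[O:3])=[O:1].C1C[C:9](=[O:2])C1>>Clc1ccccc1[C:5]1=[CH:7][C:4](=[O:3])[O:2][C:9]2(CCC2)[O:1]1`, which bonds are new on the product side, which are gone, and between which labelled atoms? As drawn, from left to right, this step is a [4+2] cycloaddition of an alpha-oxoketene with a carbonyl compound to a 1,3-dioxin-4-one.

The alpha-oxoketene `[O:3]=[C:4]=[CH:7][C:5](=[O:1])c1ccccc1Cl` has a carbonyl carbon, C5, that carries O1, C7 and a phenyl ring with chlorine on the position next to the point of attachment. C7 bears one hydrogen and is double-bonded to the ketene carbon C4, which is double-bonded in turn to O3. The other reactant, `[O:2]=[C:9]1CCC1`, is cyclobutanone: its carbonyl carbon C9 is double-bonded to O2, and its two further bonds go to the methylene groups of a four-membered ring.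

The right-hand side holds one molecule, `[O:3]=[C:4]1[CH:7]=[C:5](c2ccccc2Cl)[O:1][C:9]2(CCC2)[O:2]1`, with a six-membered ring that runs C5, C7, C4, O2, C9, O1 and back to C5. Two bonds form between the reactants: O1-C9 forms and C4-O2 forms. No bond breaks outright. Within the former ketene, O1-C5 drops to a single bond and C7-C4 drops to a single bond, while C5-C7 rises to a double bond. Within the former cyclobutanone, C9-O2 drops to a single bond. In the product, C9 is a ketal carbon that carries O1 and O2 and is the atom shared by the six-membered and four-membered rings. C4 carries O2 beside its carbonyl oxygen O3.

One set of geometries, optimised at B3LYP-D3(BJ)/def2-SVP, serves both levels; electronic energies in the gas phase are used throughout; reaction energies are differences between the separate, relaxed molecules of the two sides. From B3LYP-D3(BJ)/def2-SVP to B3LYP-D3(BJ)/def2-TZVP this step's reaction energy goes from -30.5 kcal/mol to -22.9 kcal/mol; that is a shift of +7.6 kcal/mol. Among the 473 steps counted for this class, shifts run from +6.4 kcal/mol to +9.2 kcal/mol in eight cases of ten, with a median of +7.6 kcal/mol; this step, one of those counted, lies inside that span. For a further step of this class, the reaction energy at B3LYP-D3(BJ)/def2-TZVP is estimated as the one at B3LYP-D3(BJ)/def2-SVP plus 7.6 kcal/mol, usually to within 1.6 kcal/mol, as far as that span reaches from the median; it is the shift's spread that the margin measures: how near either level comes to the true value is another matter. On this step -30.5 kcal/mol plus 7.6 kcal/mol gives -22.9 kcal/mol, which is the value computed at B3LYP-D3(BJ)/def2-TZVP to the tenth.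

How often such an estimate holds was counted on some computed cases of the class; for further cases it may hold less often.

With the geometries unchanged, a better level, ωB97M-V/def2-TZVP, gives this step a reaction energy of -29.2 kcal/mol.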